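We start with what the forecaster could see: the drawing on our board, `c1sc(nc1C[N:1](CC)[C@@H](C)c1cccc(O)c1)C.C[CH2:9][Br:4]>>c1ccc(cc1O)[C@@H]([N+:1]([CH2:9]C)(Cc1csc(C)n1)CC)C.[Br-:4]`, with the bonds that change marked, and the conditions of the calculation. It could see none of the calculated numbers.

In kind, the step is a displacement of halide from an alkyl halide by a tertiary amine.

Let us read the drawing together. N1 is the nitrogen of the substrate and carries three carbon substituents. C9 is the methylene carbon of the bromoethane, and it bears Br4. N1-C9 forms and C9-Br4 breaks, so the drawing shows an ammonium cation and a separate bromide anion on the right.

Now we retell the forecaster's thinking. The forecaster reasoned that the separation of charge would make the transition state expensive. It reasoned that the groups around N1 would raise the barrier. It thought the methyl group next to C9 would hinder rear attack as well. The forecaster assumed that the large substrate would help carry the growing charge, and that bromide would leave well. It also reasoned that joining two separated molecules would add a free-energy cost.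

For the geometry, the forecaster expected a product-like transition state. It expected C9-Br4 to be stretched well past its normal length, with the bromide staying close enough to keep electrostatic support. The forecaster thought the groups on N1 should keep the forming N1-C9 bond somewhat long.

Now we turn to the calculation.

The origin of the geometries and energies is OrbMol v2 (a neural network potential). Barriers count from the separate molecules, as gas-phase free energy (298 K, 1 atm, low modes after Grimme), where nothing else is named.

How high is the climb? We write up a 39.5 kcal/mol barrier for this step. The blind forecast of 37.0 kcal/mol for the barrier lay 2.5 kcal/mol too low. The path started from one initial conformer.

Next we draw the saddle point itself. Wiberg bond orders and charges are from GFN2-xTB. We begin with the two partners: the substrate has given up charge at the transition state, and the bromoethane has taken up charge at the saddle point.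

On the nitrogen side we write an N1-C9 bond order of 0.33 at the saddle point. Beside it goes N1-C9 measuring 1.53 Å at the end of the path, and then N1-C9 measuring 2.06 Å at the saddle point. The guess of 2.03 Å for N1-C9 was 0.03 Å too short.

The bromine side gets a C9-Br4 bond order of 0.53. Under it we set C9-Br4 measuring 1.96 Å at the reactant end, and then C9-Br4 measuring 2.53 Å at the saddle point. The guess of 2.55 Å for C9-Br4 lay 0.02 Å too long. The potential was trained to match ωB97M-V with def2-TZVPD.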